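The forecaster thought at once of a double hydrogen shuttle running through a ring of six atoms. One hydrogen would go from carbon to carbon with its electron pair, and the other would go as a proton from oxygen to nitrogen.

The drawn structures say this much. Partner A is `O[CH2:1][OH:6]`, which bears H1, C1, O6 and H6, and partner B is `[CH2:5]=[N:9]N`, which bears C5 and N9. C1-H1 breaks and O6-H6 breaks. H1-C5 forms and H6-N9 forms. C1-O6 rises to a double bond, and C5-N9 drops to a single bond. The products are `O=CO` and `CNN`.

On the height of the climb, the forecaster reasoned that the new carbon-oxygen double bond should pull the reaction along. It thought that the hydroxyl group left on the donor carbon would steady the positive character building there as the hydrogen leaves. The forecaster argued that the amino group on the nitrogen should make that nitrogen a good taker of the proton, and that the same push should make the methylene carbon a poorer taker of the other hydrogen. The forecaster judged that these two effects would roughly cancel. It therefore expected a barrier of the kind one would assign to an uncatalysed, neutral, cyclic transfer of two hydrogens.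

On the geometry, the forecaster reasoned that the proton should be the further along of the two hydrogens, since it thought the proton light and the nitrogen a strong base. It expected the proton to sit already close to nitrogen, and it expected the other hydrogen to be shared evenly between the two carbons. The forecaster held that heat release and a demanding carbon-to-carbon shift would balance, so it expected a transition state midway along.

Now to the calculation, geometry first. The saddle point has H1-C5 at 1.57 Å and H6-N9 at 1.18 Å and C1-H1 at 1.26 Å and O6-H6 at 1.31 Å at the transition state. For the bookkeeping of the bonds, by bond order is meant the Wiberg bond order in the IAO basis, by charge the IAO charge, at B3LYP-D3(BJ)/def2-SVP. On that count H6-N9 has covered 56% of the way to its product bond order at the transition state, and H1-C5 has covered 32% of the way to its product bond order. Across the set, the four forming and breaking bonds have made 44% of their change in bond order on average.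

A word on the energies: unless something else is named, an energy here is an electronic energy at ωB97M-V/def2-TZVP on geometries from B3LYP-D3(BJ)/def2-SVP in the gas phase, and a barrier is counted from the complex of the two partners. The calculation gives a 37.7 kcal/mol barrier in electronic energy above the complex of the two partners at ωB97M-V/def2-TZVP//B3LYP-D3(BJ)/def2-SVP in the gas phase. From end to end it gives a reaction energy of -11.1 kcal/mol in electronic energy between the minima at the two ends of the path at ωB97M-V/def2-TZVP//B3LYP-D3(BJ)/def2-SVP in the gas phase.

Then the verdicts, item by item. On the climb, the blind forecast of 27.0 kcal/mol for the barrier in electronic energy above the complex of the two partners at ωB97M-V/def2-TZVP//B3LYP-D3(BJ)/def2-SVP in the gas phase came out 10.7 kcal/mol too low. On the carbon end of the ring, the blind forecast of 1.40 Å for H1-C5 at the transition state came out 0.17 Å too short. On the nitrogen end, the forecast of 1.25 Å for H6-N9 came out 0.07 Å too long, which counts as a hit. On the place of the saddle point along the path, the blind forecast that the transition state would be central holds: the transition state is central.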